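Look at the groups on the reacting atoms in `O=[c:1]1[o:7][c:6](-c2ccc(Oc3ccccc3)cc2)[n:4][s:2]1>>O=[C:1]=[O:7].c1ccc(Oc2ccc([C:6]#[N+:4][S-:2])cc2)cc1`. As drawn, from left to right, this step is a loss of carbon dioxide from a 1,3,4-oxathiazol-2-one to a nitrile sulfide.

The starting molecule is a five-membered ring of two carbons, one oxygen, one nitrogen and one sulfur. Going round it, the atoms run C1, O7, C6, N4, S2 and back to C1. C1 is a carbonyl carbon: it carries an oxygen outside the ring and is bonded to O7 and S2 within it. C6 is bonded to O7 and N4, and it is the one ring atom with a carbon substituent, a benzene ring attached directly. That benzene ring bears a phenoxy group at the para position, so C6 carries a para-phenoxyphenyl group: two benzene rings joined through an ether oxygen. N4 and S2 carry no substituent. N4 is bonded to C6 and S2, and S2 is bonded to N4 and C1.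

One molecule goes in and two come out. Two bonds break, C6-O7 and S2-C1, and both lie in the ring. Cutting these two divides the ring into two fragments. One fragment holds C1, O7 and the carbonyl oxygen. Here C1-O7 rises to a double bond, and C1 now bears two double bonds to oxygen: this is carbon dioxide. The other fragment holds C6, N4 and S2 with the aryl group. C6-N4, a double bond in the ring as drawn, is a triple bond in the nitrile sulfide. N4 now bears a formal positive charge, and S2, bonded to N4 alone, bears a formal negative charge. No hydrogen moves, and no bond forms between atoms that were unbonded in the ring. The para-phenoxyphenyl group stays on C6, and none of its bonds is among those that change.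

Counted from the reactant at its lowest located minimum; in this class one molecule passes through the saddle point; all at B3LYP-D3(BJ)/def2-SVP, geometries and harmonic frequencies too, as an ideal gas at 298.15 K and 1 atm. The Gibbs free energy of activation is the electronic barrier plus the changes in zero-point energy and thermal enthalpy, plus the entropy term, which is minus the temperature times the change in entropy. The barrier goes from 33.4 kcal/mol in electronic energy to 30.5 kcal/mol in free energy: by -2.9 kcal/mol. By itself the entropy term is -1.3 kcal/mol: on one molecule's way to the saddle point, translation and nearly all rotation stay as they were. 197 reactions counted for the class: a median correction of -3.4 kcal/mol, four in five between -4.0 kcal/mol and -2.9 kcal/mol; here it lies at the upper end of that range. What to try on a further reaction of the class: take off 3.4 kcal/mol, allow a margin of 0.6 kcal/mol; at least four cases in five stayed inside that. Here: 30.0 kcal/mol with the median correction, 30.5 kcal/mol by the calculation: 0.5 kcal/mol apart, inside the margin.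

How often such an estimate holds was counted on some computed cases of the class; for further cases it may hold less often.

This step's electronic barrier is better taken from ωB97M-V/def2-TZVP, which on the same geometries gives 40.4 kcal/mol.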